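`CCC(=O)[C:1]#[N+:6][S-:8].CC(C)(C)[C:9]#[CH:7]`

In the reaction as drawn, C1 of the nitrile sulfide carries a propanoyl group and C9 of the alkyne carries a tert-butyl group: `CCC(=O)[C:1]#[N+:6][S-:8].CC(C)(C)[C:9]#[CH:7]>>CCC(=O)[c:1]1[n:6][s:8][cH:7][c:9]1C(C)(C)C`. As drawn, from left to right, this step is a 1,3-dipolar cycloaddition of a nitrile sulfide to an alkyne. One molecule, `CCC(=O)[C:1]#[N+:6][S-:8]`, is an open chain of three reacting atoms: C1, N6 and S8. C1 is joined to N6 by a triple bond and N6 to S8 by a single bond, and the drawing places a formal positive charge on N6 and a formal negative charge on S8. S8 is the end of the chain and bears no other atom. The remaining neighbour of C1 is the carbonyl carbon of the propanoyl group, which holds its oxygen by a double bond and also bears an ethyl group. The other molecule, `CC(C)(C)[C:9]#[CH:7]`, is a terminal alkyne. C9 and C7 are joined by a triple bond; C7 bears one hydrogen, and C9 bears the quaternary carbon of the tert-butyl group with its three methyl groups. The carbonyl group and the tert-butyl group are attached directly to the reacting carbons C1 and C9, and their own atoms keep all their connections. Two bonds form between the molecules: C1-C9 joins the nitrile carbon to the substituted alkyne carbon, and S8-C7 joins the sulfur end to the hydrogen-bearing alkyne carbon. No bond breaks. C1-N6 and C9-C7, both triple in the reactants, are drawn as ring bonds on the product side. The product, `CCC(=O)[c:1]1[n:6][s:8][cH:7][c:9]1C(C)(C)C`, is a neutral isothiazole, a five-membered ring with no formal charges: C1 now bears the propanoyl group, the adjacent C9 bears the tert-butyl group, and C7 bears its hydrogen and the new bond to sulfur. In this class two molecules meet at the saddle point; level, geometries and harmonic frequencies: B3LYP-D3(BJ)/def2-SVP; ideal gases, 298.15 K, 1 atm each; barriers count from the separated molecules. From electronic to Gibbs free energy a barrier adds three changes: zero-point energy, thermal enthalpy, and entropy times minus the temperature. A correction of +13.2 kcal/mol leads from 8.5 kcal/mol in electronic energy to 21.7 kcal/mol in free energy. Two molecules become one unit at the saddle point, so free motion turns into vibration: the entropy term alone comes to +12.6 kcal/mol. 337 reactions counted for the class: a median correction of +12.0 kcal/mol, four in five between +10.6 kcal/mol and +13.8 kcal/mol; here it lies inside that range. Adding 12.0 kcal/mol to the electronic barrier of each of these reactions gave the one in free energy to within 1.8 kcal/mol in at least four cases in five: the margin to keep. This reaction's own sum, 20.5 kcal/mol, misses the computed 21.7 kcal/mol by 1.2 kcal/mol: inside the margin.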